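`c1ccc(Oc2cn[c:8]([N:1]=[N+:5]=[N-:9])[n:3]c2)cc1`

Let me start with what is drawn. The azide chain N1, N5, N9 hangs on C8 of a six-membered ring. C8 has two ring nitrogens as neighbours, and one of them is N3. A phenoxy group sits on the ring carbon opposite C8, and its oxygen is joined to none of the labelled atoms.

Here is the step: `c1ccc(Oc2cn[c:8]([N:1]=[N+:5]=[N-:9])[n:3]c2)cc1>>c1ccc(Oc2cn[c:8]3[n:1][n:5][n:9][n:3]3c2)cc1`.

The step drawn here, read from left to right, is an azide-tetrazole ring closure.

I read the change off the two sides. The product carries a new five-membered ring fused to the six-membered one. N3-N9 forms, and it is the one new bond. The chain end N9 has to bond to the ring nitrogen N3. C8-N1 and N5-N9 stay as connections, and neither breaks.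

Now my questions. How high is the saddle point on this way? From where do I count it? What happens to the number when I keep the structures and change the method for the energy?

I need a convention before any energy. The level is ωB97M-V/def2-TZVP//B3LYP-D3(BJ)/def2-SVP in the gas phase and the energies are given in electronic energy, unless something else is named; a barrier is counted from the reactant at its lowest located minimum.

The ring closure faces a 24.3 kcal/mol barrier in electronic energy above the reactant at its lowest located minimum at ωB97M-V/def2-TZVP//B3LYP-D3(BJ)/def2-SVP in the gas phase.

Next, the zero. One molecule goes in, so I have no partners to separate. I still have a second place to count from, the end of the path itself. That count gives a 24.3 kcal/mol barrier in electronic energy above the minimum at the reactant end of the path at ωB97M-V/def2-TZVP//B3LYP-D3(BJ)/def2-SVP in the gas phase.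

Now the level. I hold the structures still and change the energy method alone. With the saddle point and the minima on both sides kept as optimised at B3LYP-D3(BJ)/def2-SVP, the barrier in electronic energy above the reactant at its lowest located minimum in the gas phase comes to 25.4 kcal/mol at B3LYP-D3(BJ)/def2-SVP, 23.1 kcal/mol at B3LYP/6-31G(d), 26.9 kcal/mol at M06-2X/6-311+G(d,p), 25.4 kcal/mol at ωB97X-D/6-311+G(d,p) and 24.3 kcal/mol at ωB97M-V/def2-TZVP.

I go through these one at a time against the level of the geometry. In electronic energy in the gas phase, the change from B3LYP-D3(BJ)/def2-SVP to B3LYP/6-31G(d)//B3LYP-D3(BJ)/def2-SVP lowers the barrier, counted from the reactant at its lowest located minimum, by 2.3 kcal/mol. I move on to the next one. In electronic energy in the gas phase, the change from B3LYP-D3(BJ)/def2-SVP to M06-2X/6-311+G(d,p)//B3LYP-D3(BJ)/def2-SVP raises the barrier, counted from the reactant at its lowest located minimum, by 1.6 kcal/mol. One remains. In electronic energy in the gas phase, the change from B3LYP-D3(BJ)/def2-SVP to ωB97X-D/6-311+G(d,p)//B3LYP-D3(BJ)/def2-SVP moves the barrier, counted from the reactant at its lowest located minimum, by 0.0 kcal/mol, which counts as about the same.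

Where does the step lead? The step has a reaction energy of 0.9 kcal/mol in electronic energy between the minima at the two ends of the path at ωB97M-V/def2-TZVP//B3LYP-D3(BJ)/def2-SVP in the gas phase. It also has a reaction energy of 6.5 kcal/mol in electronic energy between the minima at the two ends of the path at B3LYP-D3(BJ)/def2-SVP in the gas phase.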